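`CC(C)(C)[C@H:5]1[C:1](=O)[CH:7]=[C:3]1C(F)(F)F`

A: Start with what is drawn. The four ring atoms are C5, C1, C7 and C3. C5 carries a tert-butyl group and a hydrogen, C1 is the carbonyl carbon, C7 bears a hydrogen, and C3 carries the trifluoromethyl group.

B: And the step itself?

A: Here it is: `CC(C)(C)[C@H:5]1[C:1](=O)[CH:7]=[C:3]1C(F)(F)F>>CC(C)(C)/[CH:5]=[C:3](/C(F)(F)F)[CH:7]=[C:1]=O`. As drawn, from left to right, this step is an electrocyclic ring opening of a cyclobutenone to a vinylketene.

B: Which bonds change?

A: C1-C5 breaks. C3-C5 rises to a double bond, C1-C7 rises to a double bond, and C7-C3 drops to a single bond.

B: What would one expect from the structures alone?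

A: The forecaster assumed that neither group would interact strongly with the breaking bond. It reasoned that the flattening of C5 would ease the tert-butyl group and shave the barrier a little. On the energy of the two sides, the forecaster mistook the ketene carbonyl for the weaker one, though its C=O bond is shorter and stiffer than the ketone's, and so thought that this carbonyl would leave the reaction uphill. It reasoned that the opened ring and the gained conjugation would bring the reaction close to thermoneutral.

B: So how high is the climb?

A: That needs a convention. Unless something else is named, an energy here is an electronic energy at ωB97M-V/def2-TZVP on geometries from B3LYP-D3(BJ)/def2-SVP in the gas phase, and a barrier is counted from the reactant at its lowest located minimum. The calculation arrives at a 33.2 kcal/mol barrier in electronic energy above the reactant at its lowest located minimum at ωB97M-V/def2-TZVP//B3LYP-D3(BJ)/def2-SVP in the gas phase. The blind forecast of 27.0 kcal/mol for the barrier in electronic energy above the reactant at its lowest located minimum at ωB97M-V/def2-TZVP//B3LYP-D3(BJ)/def2-SVP in the gas phase came out 6.2 kcal/mol too low.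

B: What stands once zero-point energy is included?

A: Then the step has a 31.4 kcal/mol barrier in electronic energy with zero-point energy above the reactant at its lowest located minimum at ωB97M-V/def2-TZVP//B3LYP-D3(BJ)/def2-SVP in the gas phase.

B: And the enthalpy?

A: The enthalpy of activation is the heat content of the saddle point minus that of the starting structure, with vibrational terms included. Here the opening has a 31.4 kcal/mol barrier in enthalpy above the reactant at its lowest located minimum at ωB97M-V/def2-TZVP//B3LYP-D3(BJ)/def2-SVP in the gas phase.

B: Free energy next?

A: The ring opening comes with a 30.9 kcal/mol barrier in free energy (harmonic, 1 atm) above the reactant at its lowest located minimum at ωB97M-V/def2-TZVP//B3LYP-D3(BJ)/def2-SVP in the gas phase. Changing the standard state brings a 30.9 kcal/mol barrier in free energy (harmonic, 1 M) above the reactant at its lowest located minimum at ωB97M-V/def2-TZVP//B3LYP-D3(BJ)/def2-SVP in the gas phase.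

B: And the low vibrational modes?

A: Their treatment gives a 31.2 kcal/mol barrier in free energy (low modes after Grimme, 1 atm) above the reactant at its lowest located minimum at ωB97M-V/def2-TZVP//B3LYP-D3(BJ)/def2-SVP in the gas phase. With the other standard state, the step shows a 31.2 kcal/mol barrier in free energy (low modes after Grimme, 1 M) above the reactant at its lowest located minimum at ωB97M-V/def2-TZVP//B3LYP-D3(BJ)/def2-SVP in the gas phase.

B: Is there a second starting point for the count?

A: Yes, the path has one, with a 33.2 kcal/mol barrier in electronic energy above the minimum at the reactant end of the path at ωB97M-V/def2-TZVP//B3LYP-D3(BJ)/def2-SVP in the gas phase.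

B: Where does the step lead?

A: The opening has a 0.9 kcal/mol reaction energy in electronic energy between the minima at the two ends of the path at ωB97M-V/def2-TZVP//B3LYP-D3(BJ)/def2-SVP in the gas phase. It also has a -0.3 kcal/mol reaction energy in electronic energy between the separate, relaxed molecules of the two sides at ωB97M-V/def2-TZVP//B3LYP-D3(BJ)/def2-SVP in the gas phase. The calculation further holds a -0.5 kcal/mol reaction energy in electronic energy between the minima at the two ends of the path at B3LYP-D3(BJ)/def2-SVP in the gas phase. The blind forecast of 3.0 kcal/mol for the reaction energy in electronic energy between the separate, relaxed molecules of the two sides at ωB97M-V/def2-TZVP//B3LYP-D3(BJ)/def2-SVP in the gas phase came out 3.3 kcal/mol too high.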